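`Br[C:6]([CH:1]=[C:3]=[O:4])=[O:5].FC(F)(F)[CH:7]=[O:2]`

Bromine sits on C6 of `Br[C:6]([CH:1]=[C:3]=[O:4])=[O:5]`, and the same carbon carries O5 as a double-bonded oxygen. This end of the molecule is an acyl bromide. Next along the chain comes C1, a carbon with one hydrogen on it, which stands between C6 and C3. C1 is double-bonded to C3, and C3 is double-bonded to O4: this stretch is the ketene. C3 carries nothing beyond C1 and O4. The other partner, `FC(F)(F)[CH:7]=[O:2]`, is a small aldehyde. Its carbon, C7, holds one hydrogen, the double-bonded oxygen O2 and a trifluoromethyl group. Drawn as one line, the step is `Br[C:6]([CH:1]=[C:3]=[O:4])=[O:5].FC(F)(F)[CH:7]=[O:2]>>FC(F)(F)[C@H:7]1[O:5][C:6](Br)=[CH:1][C:3](=[O:4])[O:2]1`.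

As drawn, from left to right, this step is a [4+2] cycloaddition of an alpha-oxoketene with a carbonyl compound to a 1,3-dioxin-4-one.

Two new bonds form, and each joins one partner to the other. O5, the oxygen on the bromine-bearing carbon, forms a new bond to C7, the aldehyde carbon that holds the trifluoromethyl group. O2, the aldehyde oxygen, forms a new bond to C3, the ketene carbon bearing O4. As drawn, no bond breaks. The bromine stays on C6 and the hydrogen stays on C1.

The bonds already present then rearrange around the new ring. C7-O2 drops to a single bond. O5-C6 drops to a single bond as well. C1-C3 drops to a single bond, and C6-C1 rises to a double bond. Go round the product from C7 and you pass O5, C6, C1, C3 and O2 before arriving back at C7, a ring of six atoms. The ketene partner brings four of them and the aldehyde brings two. In the product, C6 is a ring carbon that holds bromine, is bonded to O5 and is double-bonded to C1. C3 has become the carbon of a ring ester group, with O4 as its carbonyl oxygen and O2 as its ring oxygen. C7 now stands between O5 and O2, holds its hydrogen and its trifluoromethyl group, and is drawn as a stereocentre.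

A bond's progress is the share made of its change in Wiberg bond order from end to end of the path; the energies, electronic, in the gas phase, at B3LYP-D3(BJ)/def2-SVP, count from the complex of the two partners.

This step's barrier is 7.9 kcal/mol and its reaction energy -15.2 kcal/mol.

The saddle point has O5-C7 at 1.96 Å (bond order 0.31) and C3-O2 at 1.94 Å (bond order 0.31).

32%: so far, on the mean, the two forming bonds have come at the saddle point; over 91 steps of the class, computed alike, the median is 24%, and the middle eight tenths run from 21% to 31%: this step lies at the upper edge of that span, within a point of its end.

Halved at the median of their reaction energies, -23.1 kcal/mol, these steps show a median of 23% at the saddle points of the more downhill half and of 27% in the other half: in this class the bonds have come less far at the saddle points of the more downhill steps; this step is of the less downhill half.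

The 116 classes computed alike, cut in three by their median reaction energies: in the most downhill third (-107.7 kcal/mol to -31.9 kcal/mol) the classes' saddle points lie at a median of 27%, in the middle third at 40%, in the third at the uphill end (-6.0 kcal/mol to +37.8 kcal/mol) at 51%; this step's class, at -23.1 kcal/mol, is of the middle third; for related steps textbooks know this direction, the more downhill the earlier the saddle point, as the Hammond postulate.

A next step of this step's class has 7 points to allow for around the class's median: eight of ten or more of its steps keep within that; less far the more downhill that next step is.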